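The question is how high the barrier of the step `COC(=O)[CH:1]=[N+:5]=[N-:2].C[C:6]#[C:4]CO>>COC(=O)[C@@H:1]1[N:5]=[N:2][C:6](C)=[C:4]1CO` stands, how long the two new bonds are at the transition state, and what that transition state looks like.

The forecaster thought that the diazo group would add across the triple bond in a single transition state and close a five-membered ring. The step drawn here, read from left to right, is a 1,3-dipolar cycloaddition of a diazo compound to an alkyne. Partner A is `COC(=O)[CH:1]=[N+:5]=[N-:2]`, which bears C1, N2 and N5, and partner B is `C[C:6]#[C:4]CO`, which bears C4 and C6.

The drawings give the connections. In partner A the ester group and one hydrogen stand on C1, and C1 is joined to N5, which is joined to N2. In partner B the methyl group stands on C6 and the hydroxymethyl group on C4. In the product the ring runs through C1, N5, N2, C6 and C4. C1-C4 and N2-C6 form, C1-N5 drops to a single bond, and the triple bond C4-C6 is drawn as a double bond.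

The forecaster reasoned that the ester would lower the empty orbital of partner A and draw electron density away from C1. The forecaster assumed that N2 would then be the most electrophilic site of partner A and that C1 would be tempered. The forecaster judged that the methyl group and the hydroxymethyl group would act as mild donors. The methyl group on C6 should polarize the triple bond and make C4 the more nucleophilic carbon of partner B. The forecaster mistakenly thought that this polarization would pair C4 with C1 and send N2 to C6, though polarity would match a nucleophilic C4 with the electrophilic N2. The forecaster expected C1-C4 to be somewhat more advanced than N2-C6 at the transition state, and it reasoned that carbon-carbon bonding would lead in these additions. The hydroxymethyl group near C4 was thought to add only a small cost.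

The forecaster argued that an alkyne would be a poorer partner than an alkene because the forming ring would distort the linear triple bond. The forecaster reasoned that a free energy counted from the complex would also include the cost of organizing two molecules. The forecaster inferred its figure for the barrier from these two thoughts. The forecaster pictured the ring as partly developed and partner B as already bending at the saddle point. The forecaster concluded that the transition state would be central.

The geometry comes next. At the saddle point, where the reacting atoms form a ring of five atoms, the optimised structure has C1-C4 measuring 2.28 Å at the transition state. The forecast of 2.25 Å for C1-C4 came out 0.03 Å too short, which counts as a hit. The second new bond appears in the calculation as N2-C6 measuring 2.21 Å. The forecast of 2.45 Å for N2-C6 came out 0.24 Å too long. The closed ring has C1-C4 measuring 1.49 Å at the product end of the path and N2-C6 measuring 1.43 Å.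

By bond order is meant the Wiberg bond order in the IAO basis, by charge the IAO charge, at B3LYP-D3(BJ)/def2-SVP. By this measure the new bonds show C1-C4 with a bond order of 0.29 at the transition state and N2-C6 with a bond order of 0.30. Among the bonds already in place the calculation has C1-N5 with a bond order of 1.23, C4-C6 with a bond order of 2.45 and N5-N2 with a bond order of 2.30. Progress along the path is the next measure: C1-C4 stands at 29% of its change in bond order, and N2-C6 stands at 27% of its change in bond order. On average the two forming bonds stand at 28% of their change in bond order. The blind forecast that the transition state would be central does not hold: the saddle point is early.

That leaves the energy of the step. On the orbital side, the gap from the HOMO of partner B to the LUMO of partner A at B3LYP-D3(BJ)/def2-SVP, 4.9 eV, is smaller than the gap from the HOMO of partner A to the LUMO of partner B at B3LYP-D3(BJ)/def2-SVP, 7.5 eV. For everything on the climb, the convention is this: what follows is free energy (low modes after Grimme, 1 M) at ωB97M-V/def2-TZVP on geometries from B3LYP-D3(BJ)/def2-SVP in the gas phase, with each barrier counted from the complex of the two partners, wherever nothing else is named. The electronic side of the climb comes in three terms: the 22.9 kcal/mol of electronic energy to distort partner A, the 14.2 kcal/mol of electronic energy to distort partner B and the electronic interaction energy of -24.2 kcal/mol between them add up to the barrier of 12.9 kcal/mol in electronic energy above the separated molecules at B3LYP-D3(BJ)/def2-SVP in the gas phase. For the whole step, the calculation arrives at a reaction energy that comes to -36.7 kcal/mol in free energy (low modes after Grimme, 1 M) between the minima at the two ends of the path at ωB97M-V/def2-TZVP//B3LYP-D3(BJ)/def2-SVP in the gas phase. The climb itself comes out as a barrier of 30.0 kcal/mol in free energy (low modes after Grimme, 1 M) above the complex of the two partners at ωB97M-V/def2-TZVP//B3LYP-D3(BJ)/def2-SVP in the gas phase. The blind forecast of 26.0 kcal/mol for the barrier in free energy (low modes after Grimme, 1 M) above the complex of the two partners at ωB97M-V/def2-TZVP//B3LYP-D3(BJ)/def2-SVP in the gas phase came out 4.0 kcal/mol too low.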